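`C[Si:7]c1ccccc1.C[SiH3:6]`

Si7 carries a methyl group and a phenyl ring and has no other substituent. Si6 carries a methyl group and three hydrogens, and one of these is H6. The reaction as drawn is `C[Si:7]c1ccccc1.C[SiH3:6]>>C[Si@H:7](c1ccccc1)[SiH2:6]C`. The step drawn here, read from left to right, is an insertion of a silylene into the Si-H bond of a hydrosilane. Two bonds form, Si7-Si6 and Si7-H6, and one breaks, Si6-H6.

The forecaster pictured Si7 with an empty orbital and a lone pair. It reasoned that the filled Si6-H6 bond would donate into the empty orbital. H6 should then begin to bridge toward Si7 while still attached to Si6. Only after that contact should the lone pair on Si7 swing toward Si6 and make the Si7-Si6 bond. H6 would then complete its transfer and Si6-H6 would break. The forecaster concluded that Si7-H6 would change earlier along the path than Si6-H6.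

The forecaster thought the first contact would cost little. The phenyl ring and the methyl group should stabilize this silylene somewhat, and the barrier should lie a little above that of an unsubstituted case. The forecaster judged that the initial bridging contact would be the rate-determining motion. The transition state should therefore be early and should resemble the complex. Si7-H6 should be only partly formed there, and Si7-Si6 should still be long. Beyond that point the descent should run in two recognizable stages.

Now the path itself. In what follows, the level is B3LYP-D3(BJ)/def2-SVP in the gas phase and the energies are given in electronic energy, unless something else is named; a barrier is counted from the complex of the two partners. Bond orders are Wiberg bond orders in the IAO basis and charges are IAO charges. Look at the bonds around Si7 and H6: at 27% of the stretch of the path in which the bonds change the electronic energy at B3LYP-D3(BJ)/def2-SVP in the gas phase is 4.9 kcal/mol above the complex of the two partners, with Si7-Si6 at 2.64 Å (bond order 0.37), Si7-H6 at 1.87 Å (0.33), Si6-H6 at 1.56 Å (0.63).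

Where does the transition state lie? The transition state comes at 51% of the stretch of the path in which the bonds change. The blind forecast that the transition state would be early does not hold: the three forming and breaking bonds have made 44% of their change in bond order at the transition state, on average: by that measure (under 40% early, over 60% late) it is central; where it lies on the way, in per cent of the stretch, is another measure.

How high is the saddle point? The calculation arrives at a 4.0 kcal/mol barrier in electronic energy above the complex of the two partners at ωB97M-V/def2-TZVP//B3LYP-D3(BJ)/def2-SVP in the gas phase. Beside it stands a 6.4 kcal/mol barrier in electronic energy above the complex of the two partners at B3LYP-D3(BJ)/def2-SVP in the gas phase. The blind forecast of 6.0 kcal/mol for the barrier in electronic energy above the complex of the two partners at B3LYP-D3(BJ)/def2-SVP in the gas phase came out 0.4 kcal/mol too low, which counts as a hit.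

Do the three bonds change together or one after the other? Si7-Si6 is half changed at 48% of the stretch of the path in which the bonds change, Si7-H6 is half changed at 57% of that stretch, and Si6-H6 is half changed at 58% of that stretch. The blind forecast that the path would run in two stages does not hold: along the path the bonds change in one stage. As to the pair Si7-H6 and Si6-H6, the forecast that Si7-H6 would change before Si6-H6 along the path stays open: the calculation does not settle it.

Back to Si6, Si7 and H6: at 97% of the stretch of the path in which the bonds change the electronic energy at B3LYP-D3(BJ)/def2-SVP in the gas phase is 5.3 kcal/mol below the complex of the two partners, with Si7-Si6 at 2.33 Å (bond order 0.93), Si7-H6 at 1.54 Å (0.88), Si6-H6 at 2.32 Å (0.05). At 97% of that stretch the path is not yet at its end: the energy there lies 36.5 kcal/mol above the minimum at the product end of the path. The calculation gives a reaction energy in electronic energy between the minima at the two ends of the path at B3LYP-D3(BJ)/def2-SVP in the gas phase that comes to -41.8 kcal/mol.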